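`C[NH:3][C:4](=[O:9])/[C:5](O)=[N:6]\O`

Which groups sit at the reacting atoms? N3 bears a methyl group and a hydrogen and is bonded to C4, the carbonyl carbon of a secondary amide, whose oxygen is O9. C4 is bonded to C5, and C5 bears a hydroxyl group and a double bond to N6, which bears a hydroxyl group of its own: `C[NH:3][C:4](=[O:9])/[C:5](O)=[N:6]\O>>C[NH:3][N:6](O)[C:5](O)=[C:4]=[O:9]`.

Sorted by what happens to the bonds, this step stands with steps that start from one molecule, from a public data set, recomputed alike, in which likewise a nitrogen-nitrogen bond forms, a carbon-nitrogen bond breaks, a carbon-carbon single bond becomes a double bond and a carbon-nitrogen double bond becomes a single bond. Of a structure only the changing bonds, and which of them have an atom in common, decide on membership; 9 non-hydrogen atoms is the largest member's size.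

Which bonds change, and between which atoms? N3-C4 breaks and N3-N6 forms: the methylamino nitrogen parts from the carbonyl carbon and becomes bonded to the nitrogen at the far end of the chain. C5-C4 rises to a double bond, and C5-N6 drops to a single bond.

What do the reacting atoms make at the saddle point? There N3, C4, C5 and N6 form a ring, four of the five labelled atoms, and O9 lies outside it.

What is new in the product? It is a ketene: C4 now stands doubly bonded to both C5 and O9 and has no nitrogen on it. N3 bears N6 in place of C4, and N6, now singly bonded to C5, carries three single bonds, to N3, C5 and its hydroxyl group.

Counted from the minimum at the reactant end of the path: electronic energies, gas phase, geometries from B3LYP-D3(BJ)/def2-SVP throughout. Between M06-2X/def2-TZVP and ωB97M-V/def2-TZVP this step's barrier moves by -2.2 kcal/mol: from 93.0 kcal/mol to 90.8 kcal/mol. That move has a median of -1.4 kcal/mol in its class (67 steps computed alike) and runs from -2.2 kcal/mol to -0.8 kcal/mol in eight of ten: this step lies at the lower edge of that span. For a next step of this class computed alike, add the class's median to its barrier at M06-2X/def2-TZVP and allow 0.8 kcal/mol either way for the barrier at ωB97M-V/def2-TZVP: eight of ten or more of the counted steps lay inside. Taken as it is, this step's barrier at M06-2X/def2-TZVP misses the one at ωB97M-V/def2-TZVP by 2.2 kcal/mol; the class's median added gives a sum of 91.6 kcal/mol, 0.8 kcal/mol away: within the allowance. The 67 steps counted include this step.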